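In `C[CH:7]=[CH2:4].C[C:2](O)([OH:5])[CH2:3]O>>C[C:2](O)=[O:5].C[CH:7]([CH3:4])[CH2:3]O`, a methyl group sits on C7 of the alkene, C4 is the methylene end of that double bond, and C2 of the other molecule carries a methyl group and two hydroxyl groups, one of them O5 with its hydrogen H5, next to C3, a methylene carbon with a hydroxyl group of its own. In this step, as in every member of its class, a carbon-carbon bond forms, a carbon-hydrogen bond forms, a carbon-carbon bond breaks, a hydrogen-oxygen bond breaks, a carbon-oxygen single bond becomes a double bond and a carbon-carbon double bond becomes a single bond; the members are steps that start from two molecules, all from a public data set and recomputed here. Of a structure only the changing bonds, and which of them have an atom in common, decide on membership; 10 non-hydrogen atoms is the largest member's size. The alkene is propene, a three-carbon chain with its double bond at one end. Its partner is a three-carbon triol whose middle carbon, C2, holds two of the three hydroxyl groups. At the saddle point the reacting atoms form a ring of six atoms, in the order H5, O5, C2, C3, C7, C4. Hydrogen H5 passes from oxygen to carbon: H5-O5 breaks and C4-H5 forms. The methylene carbon C3 passes from one carbon to another: C3-C2 breaks and C7-C3 forms. C2-O5 rises to a double bond, and C7-C4 drops to a single bond. The products are acetic acid, in which C2 now bears O5 as its carbonyl oxygen, and isobutanol, in which C7 now bears C3 and C4 has become a methyl group. One level throughout, B3LYP-D3(BJ)/def2-SVP, gas phase, geometries and harmonic frequencies included; in this class two molecules meet at the saddle point; each barrier is taken from the separated molecules. To the electronic barrier is added the change in zero-point energy, the energy that a molecule's vibrations keep even at absolute zero. With zero-point energy the barrier of this step reads 68.0 kcal/mol, in electronic energy 70.5 kcal/mol: they differ by the correction, -2.5 kcal/mol. 67 steps of the class are counted: their median correction is -2.2 kcal/mol, and four of five run from -3.3 kcal/mol to -1.3 kcal/mol; this step's correction lies inside that range. A margin of 1.1 kcal/mol around the electronic barrier less 2.2 kcal/mol took in at least four in five of these steps: keep it for a further step. Tried on this step: 70.5 kcal/mol with 2.2 kcal/mol taken off comes to 68.3 kcal/mol; the calculation gives 68.0 kcal/mol: 0.3 kcal/mol off, inside the margin. B3LYP-D3(BJ)/def2-SVP puts this step's electronic barrier too low: on the same geometries ωB97M-V/def2-TZVP gives 84.6 kcal/mol.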